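Which bonds have to be made and broken in `c1ccc([C:9]#[N+:3][CH2-:7])cc1.c1coc([C:6]#[CH:8])c1>>c1ccc([C:9]2=[N:3][CH2:7][CH:8]=[C:6]2c2ccco2)cc1`?

The step drawn here, read from left to right, is a 1,3-dipolar cycloaddition of a nitrile ylide to an alkyne.

C9-C6 and C7-C8 are the two bonds to be made, each joining one reactant to the other. No bond has to be broken outright, and C6-C8 is drawn as a triple bond in the alkyne and as a double bond in the product. The nitrile ylide `[CH2-:7][N+:3]#[C:9]c1ccccc1` is a chain of three heavy atoms, C9, N3 and C7. C9 carries a phenyl ring and a triple bond to N3. N3 bears the formal positive charge. C7 is a methylene end with two hydrogens and the formal negative charge. The alkyne `[CH:8]#[C:6]c1ccco1` is a furan ring with an ethynyl group on the ring carbon next to the oxygen: C6 is the alkyne carbon bonded to that ring carbon, and C8 is the terminal alkyne carbon with one hydrogen. The reacting atoms pair up as drawn: C9, with its phenyl ring, bonds to C6, with its furyl group, and the methylene carbon C7 bonds to C8, the carbon that bears hydrogen. The product `[CH:8]1=[C:6](c2ccco2)[C:9](c2ccccc2)=[N:3][CH2:7]1` is a neutral five-membered ring of four carbons and one nitrogen, in the order C9, N3, C7, C8, C6. In this ring N3 has a double bond to C9 and a single bond to C7, and the two formal charges of the ylide are absent.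

One set of geometries, optimised at B3LYP-D3(BJ)/def2-SVP, serves both levels; all energies are electronic energies in the gas phase; by reaction energy is meant the difference between the separate, relaxed molecules of the two sides. The reaction energy of this step is -92.8 kcal/mol at B3LYP-D3(BJ)/def2-SVP, -87.4 kcal/mol at B3LYP-D3(BJ)/def2-TZVP, a shift of +5.4 kcal/mol. Over 296 counted steps of this class, the same change of level shifts the reaction energy by +5.6 kcal/mol in the median, by +5.1 kcal/mol to +6.4 kcal/mol in eight of ten; this step, one of those counted, lies inside that span. For a further step of this class, the class's rule gives that step's reaction energy at B3LYP-D3(BJ)/def2-TZVP as the one at B3LYP-D3(BJ)/def2-SVP plus 5.6 kcal/mol, usually to within 0.8 kcal/mol (how far that span reaches from its median); such a margin covers the move from one level to the other and says nothing of the error left at the second. This step by the rule: -92.8 kcal/mol plus 5.6 kcal/mol comes to -87.2 kcal/mol, against -87.4 kcal/mol at B3LYP-D3(BJ)/def2-TZVP; the difference, 0.2 kcal/mol, is inside the margin.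

How often such an estimate holds was counted on some computed cases of the class; for further cases it may hold less often.

B3LYP-D3(BJ)/def2-TZVP puts this step's reaction energy too high: on the same geometries ωB97M-V/def2-TZVP gives -96.8 kcal/mol.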